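Student: How do I work out what this carbon next to the oxygen does, and what the step costs?

Let us put it as a problem. Take the step `C[CH:7](CC[O+:5]=[CH-:6])[CH3:1]>>C[C@H:7]1CC[O:5][C@H:6]1[CH3:1]`. Find the barrier and say what kind of transition state this is, by how far its bonds have changed. The convention for the answer: barriers are counted from the reactant as the data set optimised it; unless something else is named they are given in electronic energy, in the gas phase, at B97-D3/def2-mSVP. The data set of Grambow, Pattanaik and Green gives the geometries and the energies at B97-D3/def2-mSVP; ours, on these geometries, are the bond orders, the charges and any energy named at B3LYP-D3(BJ)/def2-SVP; for the saddle point the set checked that the motion of the imaginary mode fits the bonds that change, and it reports no path followed down from it. The data set lists this step in the opposite direction: the side told here as the reactant is the one that it lists as the product, and the barrier told here is counted from the data set's own energies of the saddle point and of that side.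

Now the solution, beginning with the drawn structures. In the reactant, C6 stands at the end of the chain: it carries one hydrogen and a formal negative charge, and it is drawn with a double bond to O5, which carries the formal positive charge. Two methylene groups separate O5 from C7, and C7 bears two methyl groups, one of them C1. In the product the charges are gone. A ring of five atoms holds O5, C6, C7 and the two methylene carbons, and the methyl carbon C1 is attached to C6. Reading the two drawings side by side, C7-C1 breaks, C7-C6 forms and closes the ring, and C6-C1 forms. So C6 is inserted into a carbon-carbon bond, and the three reacting atoms C1, C6 and C7 make a three-membered ring at the saddle point.

What does that triangle look like? The calculation gives 2.06 Å for C7-C1 and 2.42 Å for C7-C6 and 2.05 Å for C6-C1 at the transition state. For comparison, the breaking bond has C7-C1 at 1.54 Å in the reactant as the data set optimised it.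

How far has each bond changed at the saddle point? A word on the measure: bond orders are Wiberg bond orders in the IAO basis and charges are IAO charges, at B3LYP-D3(BJ)/def2-SVP on the data set's geometries. For the breaking bond the calculation gives a bond order of 0.54 for C7-C1 at the transition state, and C7-C1 has made 47% of its change in bond order. For the bond that receives the methyl group, C6-C1 has made 46% of its change in bond order. On these two, C7-C1 and C6-C1 are about equally far along at the transition state. For the ring-closing bond, C7-C6 has made 33% of its change in bond order at the transition state. And the bond from C6 to oxygen? The calculation finds a bond order of 1.28 for O5-C6.

What kind of transition state does that make? The calculation's count is that on average the three forming and breaking bonds stand at 42% of their change in bond order, and this is a central transition state.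

How high is the barrier? The calculation gives a 58.9 kcal/mol barrier in electronic energy at B97-D3/def2-mSVP in the gas phase (above the reactant as the data set optimised it).

How do the two sides compare in energy? The calculation yields a -65.5 kcal/mol reaction energy in electronic energy at B97-D3/def2-mSVP in the gas phase (between the two sides as the data set optimised them). For the way back it has a reverse barrier in electronic energy at B97-D3/def2-mSVP in the gas phase (above the product as the data set optimised it) that comes to 124.4 kcal/mol.

In short: a barrier of 58.9 kcal/mol in electronic energy at B97-D3/def2-mSVP in the gas phase (above the reactant as the data set optimised it); a central transition state.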